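`C[C:3]1=[C:7](c2ccccc2F)[N:8](C)[C:5](=[O:6])[C:1]1=O`

N8-C5 and C5-C1 are the bonds at stake in the reaction `C[C:3]1=[C:7](c2ccccc2F)[N:8](C)[C:5](=[O:6])[C:1]1=O>>C[C:3](/[C:7](c1ccccc1F)=[N:8]/C)=[C:1]=O.[C-:5]#[O+:6]`. The step drawn here, read from left to right, is a loss of carbon monoxide from a pyrrole-2,3-dione to an imidoylketene. The reactant is a five-membered ring of four carbon atoms and one nitrogen atom, N8, and the two bonds in question both end at C5, the ring carbon that carries O6 as a carbonyl oxygen. C1, the other end of C5-C1, is a carbonyl carbon too, with its own oxygen outside the ring. C3 and C7 are joined by the ring's carbon-carbon double bond, C3 carrying a methyl group and C7 a phenyl ring with fluorine at the position ortho to C7. N8 also carries a methyl group. On the product side there are two molecules. One is carbon monoxide, made of C5 and O6 alone: N8-C5 and C5-C1 are both gone, and C5-O6 rises to a triple bond. The other is an open chain, and no pair of atoms that stand apart in the reactant is bonded in it. Its C1 is the central carbon of a ketene: C1-C3 rises to a double bond, beside the carbon-oxygen double bond that C1 already had. C3-C7 drops to a single bond. N8-C7 rises to a double bond, and N8 is an imine nitrogen. Geometries, harmonic frequencies and energies are all computed at B3LYP-D3(BJ)/def2-SVP in the gas phase; the class is one in which one molecule becomes two; both reaction energies are differences between the separate, relaxed molecules of the two sides, product side less reactant side; 298.15 K, every species an ideal gas at 1 atm. This step's reaction energy is 43.3 kcal/mol in electronic energy and 26.5 kcal/mol in free energy: a correction of -16.8 kcal/mol. One molecule ends as two, so vibration has turned into free motion: the entropy term alone comes to -13.7 kcal/mol; the remaining -3.1 kcal/mol of the correction comes from zero-point energy and thermal enthalpy. Taking every class together, over 8,144 computed steps in which one molecule becomes two, none larger than 24 non-hydrogen atoms, the corrections centre on a median of -15.1 kcal/mol, with four in five between -17.1 kcal/mol and -13.3 kcal/mol; for a similar step of a class not counted here: take 15.1 kcal/mol off its electronic reaction energy; margin 2.0 kcal/mol. That margin comes from the steps counted, most of which lose a small molecule, and does not hold for every class: many steps that split a molecule take off about 18 kcal/mol. For the 226 steps counted in this class alone the correction has a median of -16.5 kcal/mol and spans -17.0 kcal/mol to -15.8 kcal/mol in four cases of five; the step told here stands inside that range. The finer rule puts the reaction energy in free energy of a further step of the class at its electronic reaction energy less 16.5 kcal/mol, margin 0.7 kcal/mol, that range's farthest reach from its median; it is the correction's spread that the margin measures: how accurate the reaction energy is at this level is another matter. On this step, by the count of molecules alone, 43.3 kcal/mol less 15.1 kcal/mol gives 28.2 kcal/mol, 1.7 kcal/mol from the computed 26.5 kcal/mol: inside the count's margin of 2.0 kcal/mol. The class's rule, worked likewise: 43.3 kcal/mol less 16.5 kcal/mol gives 26.8 kcal/mol, 0.3 kcal/mol from the computed 26.5 kcal/mol, inside the class's margin of 0.7 kcal/mol; the nearer estimate is the class's. With the geometries unchanged, a better level, ωB97M-V/def2-TZVP, gives this step an electronic reaction energy of +32.5 kcal/mol.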